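Picture what the forecaster had on the desk: two drawn molecules, the atom labels, and the list of bonds that change. It had no geometry, no energy and no bond order. You are in the same position for the next few minutes, so look at the drawings with me.

Partner A is `[CH2:8]=[NH+:1][O-:5]`, which bears N1, O5 and C8, and partner B is `O=[CH:6]O`, which bears H6 and C6. The whole step, with its labels, is `[O-:5][NH+:1]=[CH2:8].O=[CH:6]O>>O=[C:6](O)[O:5][NH:1][CH3:8]`. What must happen? C8-H6 forms, C6-O5 forms, and C6-H6 breaks. In partner A the drawing puts a formal positive charge on N1 and a formal negative charge on O5. In the product `[CH3:8][NH:1][O:5][C:6](=O)O` both formal charges are gone. Trace the reacting atoms round, O5, N1, C8, H6, C6, and you count a ring of five atoms.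

How did the forecast go from there? The forecaster reasoned that C8 would take up H6 readily as a hydride. It thought that O5 would act as a good nucleophile toward C6. The forecaster judged partner B to be a ready donor of its formyl hydrogen, and it reasoned that the two partners should therefore suit each other. The forecaster pictured the small ring as cramped for a hydrogen shift, so it expected a barrier neither very small nor great. On geometry, the forecaster expected the hydrogen to sit roughly midway between the two carbons, with the new bond to C8 still stretched. It thought the carbon-oxygen bond would form more reluctantly, since the planar formyl carbon would have to pyramidalise, so that this contact should still be long. With the hydrogen transfer partly done and the oxygen contact partly developed, the forecaster concluded that the transition state would lie near neither end.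

Now to the optimised saddle point, starting with the hydrogen. Where does it sit? The structure has a C8-H6 distance of 1.39 Å at the transition state. On this length, the forecast of 1.40 Å for C8-H6 was 0.01 Å too long, which counts as a hit. On its other side you find a C6-H6 distance of 1.39 Å. Next look across the ring, where the oxygen approaches the formyl carbon with a C6-O5 distance of 1.98 Å. The forecast of 2.00 Å for C6-O5 was 0.02 Å too long, which counts as a hit.

What moves at the saddle point? The vibrational analysis shows a single imaginary frequency of 1221i cm-1. Within that mode, C6-H6 makes up 55% of the stretching of the three forming and breaking bonds in the imaginary mode, and C8-H6 makes up 44% of the stretching of the three forming and breaking bonds in the imaginary mode.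

How far have the bonds come? A word on terms before you read on: by bond order is meant the Wiberg bond order in the IAO basis, by charge the IAO charge, at B3LYP-D3(BJ)/def2-SVP. For the hydrogen's new bond, C8-H6 has made 50% of its change in bond order at the transition state, and for its old one, C6-H6 has made 50% of its change in bond order. For the oxygen contact, C6-O5 has made 37% of its change in bond order. Over the set, on average the three forming and breaking bonds stand at 45% of their change in bond order. As to where that places the saddle point along the path, the blind forecast that the transition state would be central holds: the transition state is central.

That leaves the height of the climb. You need the convention for it: barriers are counted from the complex of the two partners; unless something else is named they are given in electronic energy, in the gas phase, at ωB97M-V/def2-TZVP//B3LYP-D3(BJ)/def2-SVP. The other two methods come out at a barrier of 45.1 kcal/mol in electronic energy above the complex of the two partners at B3LYP-D3(BJ)/def2-SVP in the gas phase and a barrier of 48.2 kcal/mol in electronic energy above the complex of the two partners at M06-2X/def2-TZVP//B3LYP-D3(BJ)/def2-SVP in the gas phase. The reference method yields a barrier of 46.9 kcal/mol in electronic energy above the complex of the two partners at ωB97M-V/def2-TZVP//B3LYP-D3(BJ)/def2-SVP in the gas phase. Set against that value, the blind forecast of 20.0 kcal/mol for the barrier in electronic energy above the complex of the two partners at ωB97M-V/def2-TZVP//B3LYP-D3(BJ)/def2-SVP in the gas phase was 26.9 kcal/mol too low.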